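The forecaster pictured, on seeing `C/[C:2](N)=[N:4]/[CH:9](C)[OH:8]` beside `C[C:2](N)(/[N:4]=[CH:9]\C)[OH:8]`, a hydroxyl group sliding across a nitrogen from one carbon to the other. What can be read off the drawings comes before anything else. O8 is bonded to C9 in the reactant and to C2 in the product. N4 stands between these two carbons. The C9-O8 bond breaks, and the C2-O8 bond forms. C2-N4 drops to a single bond, and C9-N4 rises to a double bond. The reacting atoms C2, N4, C9 and O8 close a ring of four atoms at the transition state.

How costly would such a shift be? The forecaster reasoned that a shift through four centres is cramped and poorly suited in its orbitals, so it should be expensive. It thought that polarity would bring the cost down. The forecaster pictured the departing oxygen as a bridging hydroxide, and it reasoned that the cationic remainder would be steadied by its two nitrogens. The forecaster judged this help to be partial, since the amino group on C2 should also make that carbon a poor partner for the incoming oxygen. With no proton relay at hand, the barrier was expected to stay well above that of an easy reaction but within reach.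

Where would the saddle point lie? The forecaster thought that the two partial bonds to oxygen should be almost symmetric. It therefore expected two stretched distances close to each other, and it guessed that the transition state would be central.

What has to be known now is the geometry of the saddle point itself. Is it a true one? The optimised structure has a single imaginary frequency of 543i cm-1, and the path has a single stage. How long is the new bond there? The calculation finds C2-O8 measuring 2.10 Å at the transition state, against C2-O8 measuring 1.44 Å at the product end of the path. On this distance, the blind forecast of 1.97 Å for C2-O8 at the transition state came out 0.13 Å too short, which counts as a hit. And the bond that is being given up? Its starting value is C9-O8 measuring 1.44 Å at the reactant end of the path, and at the saddle point the structure shows C9-O8 measuring 2.05 Å at the transition state. The forecast of 1.93 Å for C9-O8 came out 0.12 Å too short, which counts as a hit.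

Lengths alone do not say how far a bond has changed, and for that a measure of bonding is needed. A word on the measure: the charges are IAO charges and the bond orders are of Wiberg's kind, in the IAO basis, at B3LYP-D3(BJ)/def2-SVP. By it, C2-O8 stands at 35% of its change in bond order at the transition state, and C9-O8 stands at 61% of its change in bond order. For the pair, the two forming and breaking bonds have made 48% of their change in bond order on average. As to the place of the saddle point on the path, the blind forecast that the transition state would be central holds: the saddle point is central.

What does the oxygen carry while it hangs between the two carbons? In the calculation there is -0.55 e on O8 at the reactant end of the path and -0.73 e on O8 at the transition state. For the carbon that receives it, the values are 0.27 e on C2 at the reactant end of the path and 0.41 e on C2 at the transition state.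

The remaining question is the height of the climb, and an energy needs its convention stated: the level is ωB97M-V/def2-TZVP//B3LYP-D3(BJ)/def2-SVP in the gas phase and the energies are given in electronic energy, unless something else is named; a barrier is counted from the minimum at the reactant end of the path. Between the two ends the computed path has a 12.9 kcal/mol reaction energy in electronic energy between the minima at the two ends of the path at ωB97M-V/def2-TZVP//B3LYP-D3(BJ)/def2-SVP in the gas phase. The saddle point stands at a 68.5 kcal/mol barrier in electronic energy above the minimum at the reactant end of the path at ωB97M-V/def2-TZVP//B3LYP-D3(BJ)/def2-SVP in the gas phase. Against that figure, the blind forecast of 37.0 kcal/mol for the barrier in electronic energy above the minimum at the reactant end of the path at ωB97M-V/def2-TZVP//B3LYP-D3(BJ)/def2-SVP in the gas phase came out 31.5 kcal/mol too low.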